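Here are the two molecules and the ring they give, as drawn: `[CH:8]#[N+:6][CH2-:3].C[C:5]#[C:4]c1ccccc1Cl>>C[C:5]1=[C:4](c2ccccc2Cl)[CH2:3][N:6]=[CH:8]1`. On the left, C8 carries one hydrogen and is triply bonded to N6. N6 bears the formal positive charge, and its other neighbour, C3, is a methylene end with the formal negative charge. In the alkyne, C5 bears a methyl group and C4 bears an ortho-chlorophenyl group. Two bonds form, C8-C5 and C3-C4, and a five-membered ring closes through C5, C4, C3, N6 and C8.

As drawn, from left to right, this step is a 1,3-dipolar cycloaddition of a nitrile ylide to an alkyne.

The saddle point and the minima on both sides were optimised at B3LYP-D3(BJ)/def2-SVP, and each other level we take up is a single point on those structures. Two questions are open on the board. How high is the barrier to making these two bonds? And what number does each level give for it?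

Barriers are counted from the separated molecules; unless something else is named they are given in electronic energy, in the gas phase, at B3LYP-D3(BJ)/def2-SVP. For the level of the geometry itself, the calculation arrives at a barrier of 6.0 kcal/mol in electronic energy above the separated molecules at B3LYP-D3(BJ)/def2-SVP in the gas phase. The whole step carries a reaction energy in electronic energy between the separate, relaxed molecules of the two sides at B3LYP-D3(BJ)/def2-SVP in the gas phase that comes to -89.3 kcal/mol.

The next single point keeps the functional and the dispersion term of that level and changes the basis set. Now we have a barrier of 8.1 kcal/mol in electronic energy above the separated molecules at B3LYP-D3(BJ)/def2-TZVP//B3LYP-D3(BJ)/def2-SVP in the gas phase. Put against the level of the geometry, in electronic energy in the gas phase, the change from B3LYP-D3(BJ)/def2-SVP to B3LYP-D3(BJ)/def2-TZVP//B3LYP-D3(BJ)/def2-SVP raises the barrier, counted from the separated molecules, by 2.1 kcal/mol. For the whole step, we write down a reaction energy in electronic energy between the separate, relaxed molecules of the two sides at B3LYP-D3(BJ)/def2-TZVP//B3LYP-D3(BJ)/def2-SVP in the gas phase that comes to -83.8 kcal/mol.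

Now we turn to a further single point on the same structures. This one yields a barrier of 12.3 kcal/mol in electronic energy above the separated molecules at B3LYP/6-31G(d)//B3LYP-D3(BJ)/def2-SVP in the gas phase. Again against the level of the geometry, in electronic energy in the gas phase, the change from B3LYP-D3(BJ)/def2-SVP to B3LYP/6-31G(d)//B3LYP-D3(BJ)/def2-SVP raises the barrier, counted from the separated molecules, by 6.3 kcal/mol. The two sides of the step are then separated by a reaction energy in electronic energy between the separate, relaxed molecules of the two sides at B3LYP/6-31G(d)//B3LYP-D3(BJ)/def2-SVP in the gas phase that comes to -84.2 kcal/mol.

One further functional remains, on the basis set of the geometry's level. Here the board gets a barrier of 5.0 kcal/mol in electronic energy above the separated molecules at PBE0-D3(BJ)/def2-SVP//B3LYP-D3(BJ)/def2-SVP in the gas phase. The last entry for the step is a reaction energy in electronic energy between the separate, relaxed molecules of the two sides at PBE0-D3(BJ)/def2-SVP//B3LYP-D3(BJ)/def2-SVP in the gas phase that comes to -99.8 kcal/mol. Outside that comparison, ωB97M-V/def2-TZVP, which benchmarks usually find more accurate, gives this step a reaction energy of -93.1 kcal/mol on the same geometries. ωB97M-V/def2-TZVP also gives this step a barrier of 9.2 kcal/mol, though there it is not clearly the better level.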